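When `C#[N+][S-]` meets `C=CC(=O)OC`, which carbon of the double bond ends up on sulfur?

Labels for my later self: `[CH:1]#[N+:4][S-:2]` and `COC(=O)[CH:3]=[CH2:9]`. The small molecule is a chain of three heavy atoms. C1 carries one hydrogen and is drawn with a triple bond to N4, N4 is bonded to S2, and as drawn N4 has the positive charge and S2 the negative one. C1 and S2 are the two ends of the chain. In the other molecule, C3 carries the ester group and C9 is the bare methylene end of the double bond. Each end of the chain needs one carbon of that double bond, and there are two ways of pairing them. The paths are named after the atom that the substituted carbon C3 becomes bonded to: sulfur or carbon.

On the substituted carbon at sulfur path, C1-C9 and S2-C3 form: `[CH:1]#[N+:4][S-:2].COC(=O)[CH:3]=[CH2:9]>>COC(=O)[C@H:3]1[S:2][N:4]=[CH:1][CH2:9]1`. On the substituted carbon at carbon path the pairing is swapped, and C1-C3 and S2-C9 form: `[CH:1]#[N+:4][S-:2].COC(=O)[CH:3]=[CH2:9]>>COC(=O)[C@H:3]1[CH:1]=[N:4][S:2][CH2:9]1`. On both paths, the carbon-carbon double bond of the ester molecule drops to a single bond, and C1-N4 ends as a double bond. Both products, `COC(=O)[C@@H:3]1[CH2:9][CH:1]=[N:4][S:2]1` and `COC(=O)[C@H:3]1[CH:1]=[N:4][S:2][CH2:9]1`, are five-membered rings with sulfur and nitrogen as neighbours. In the sulfur product, C3 is bonded to S2 and C9, and C9 is bonded to C1. In the carbon product, C3 is bonded to C1 and C9, and C9 is bonded to S2.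

Open points for each path: what does the transition state look like, what barrier does the path have, and is there a gap between the two barriers?

Start with sulfur on the substituted carbon. The optimised structure, with the ester carbonyl s-cis to the reacting double bond, has C1-C9 at 2.24 Å and S2-C3 at 2.88 Å at the transition state of the substituted carbon at sulfur path. For the next question, bond orders are Wiberg bond orders in the IAO basis, at B3LYP-D3(BJ)/def2-SVP. How far have these two bonds come? The two forming bonds have made 24% of their change in bond order on average at the transition state of the substituted carbon at sulfur path.

Now the swapped pairing, also with the ester carbonyl s-cis to the reacting double bond. Its optimised structure has C1-C3 at 2.29 Å and S2-C9 at 2.69 Å at the transition state of the substituted carbon at carbon path. For the same question on this pair, the two forming bonds have made 27% of their change in bond order on average.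

On to the heights. Both paths start from the same two molecules, and unless something else is named, an energy here is an electronic energy at ωB97M-V/def2-TZVP on geometries from B3LYP-D3(BJ)/def2-SVP in the gas phase, and a barrier is counted from the separated molecules. What barrier does each path have? The barrier in electronic energy above the separated molecules at ωB97M-V/def2-TZVP//B3LYP-D3(BJ)/def2-SVP in the gas phase on the substituted carbon at sulfur path, 5.2 kcal/mol, and that on the substituted carbon at carbon path, 5.2 kcal/mol, are about the same. Is there a gap between the two? The barrier in electronic energy above the separated molecules at ωB97M-V/def2-TZVP//B3LYP-D3(BJ)/def2-SVP in the gas phase of the substituted carbon at carbon path and that of the substituted carbon at sulfur path lie 0.0 kcal/mol apart, which counts as about the same. For the verdict, the substituted carbon at sulfur path and the substituted carbon at carbon path lie too close to name a winner.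

Next, the two transition states side by side. How far has each pair of new bonds come, path against path? The mean share of their change in bond order that the two forming bonds have made at the transition state of the substituted carbon at sulfur path, 24%, and that at the transition state of the substituted carbon at carbon path, 27%, are about the same. How evenly do the two new bonds move on each path? The synchronicity at the transition state of the substituted carbon at sulfur path, 0.85, is smaller than that at the transition state of the substituted carbon at carbon path, 0.92. Within the swapped pairing, S2-C9 and C1-C3 are about equally far along at the transition state of the substituted carbon at carbon path. And where do the saddle points stand along the paths? The transition state is early in both paths.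

What about the product side, the two rings? The reaction energy in electronic energy between the separate, relaxed molecules of the two sides at ωB97M-V/def2-TZVP//B3LYP-D3(BJ)/def2-SVP in the gas phase on the substituted carbon at sulfur path, -53.1 kcal/mol, is lower than that on the substituted carbon at carbon path, -51.7 kcal/mol.

One final pair of barriers goes in these notes: the barrier in electronic energy above the separated molecules at B3LYP-D3(BJ)/def2-SVP in the gas phase on the substituted carbon at sulfur path, 0.5 kcal/mol, and that on the substituted carbon at carbon path, 1.1 kcal/mol, are about the same.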